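Let us begin with what sits on each reacting atom in `[N-:2]=[N+:9]=[O:3].Clc1ccc([C:1]#[CH:7])cc1>>Clc1ccc(-[c:1]2[o:3][n:9][n:2][cH:7]2)cc1`. C1 carries the benzene ring, with the chlorine para to the alkyne on that ring, and C7 carries a hydrogen. In the other partner, N9 stands in the middle, with O3 on one side and N2 on the other. As drawn, N2 bears the negative formal charge, N9 bears the positive one and O3 bears none.

As drawn, from left to right, this step is a 1,3-dipolar cycloaddition of nitrous oxide to an alkyne.

Two bonds form: O3-C1 joins the oxygen to the carbon with the ring, and N2-C7 joins the end nitrogen to the carbon with the hydrogen. The drawn product has a five-membered ring of C1, O3, N9, N2 and C7. At the saddle point, the reacting atoms form a ring of five atoms.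

The calculation optimises the saddle point and the minima on both sides at B3LYP-D3(BJ)/def2-SVP, and every other level is a single point on those structures. How high is the barrier at the level of the geometry, and what is the reaction energy? How far do these numbers differ from level to level?

Unless something else is named, an energy here is an electronic energy at B3LYP-D3(BJ)/def2-SVP in the gas phase and a barrier is counted from the separated molecules. For the step as drawn, the climb comes out as a barrier of 23.2 kcal/mol above the separated molecules, in electronic energy at B3LYP-D3(BJ)/def2-SVP in the gas phase. Between its two ends lies a reaction energy of -45.8 kcal/mol between the separate, relaxed molecules of the two sides, in electronic energy at B3LYP-D3(BJ)/def2-SVP in the gas phase.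

Now we keep the functional and change the basis set. The saddle point comes with a barrier of 26.5 kcal/mol above the separated molecules, in electronic energy at B3LYP-D3(BJ)/def2-TZVP//B3LYP-D3(BJ)/def2-SVP in the gas phase. The two ends of the step are separated by a reaction energy of -40.1 kcal/mol between the separate, relaxed molecules of the two sides, in electronic energy at B3LYP-D3(BJ)/def2-TZVP//B3LYP-D3(BJ)/def2-SVP in the gas phase. With B3LYP-D3(BJ)/def2-SVP as the reference, B3LYP-D3(BJ)/def2-TZVP//B3LYP-D3(BJ)/def2-SVP gives a barrier, counted from the separated molecules, that is 3.3 kcal/mol higher, in electronic energy in the gas phase.

Next we go back to the basis set of the geometry and change the functional. Here we find a barrier of 23.6 kcal/mol above the separated molecules, in electronic energy at PBE0-D3(BJ)/def2-SVP//B3LYP-D3(BJ)/def2-SVP in the gas phase. For the whole step we have a reaction energy of -51.6 kcal/mol between the separate, relaxed molecules of the two sides, in electronic energy at PBE0-D3(BJ)/def2-SVP//B3LYP-D3(BJ)/def2-SVP in the gas phase. With B3LYP-D3(BJ)/def2-SVP as the reference, PBE0-D3(BJ)/def2-SVP//B3LYP-D3(BJ)/def2-SVP moves the barrier, counted from the separated molecules, by no more than 0.4 kcal/mol, in electronic energy in the gas phase: the two values count as about the same.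

One level remains on our list, and it differs from the level of the geometry in both functional and basis set. The saddle point now stands at a barrier of 31.6 kcal/mol above the separated molecules, in electronic energy at ωB97X-D/def2-TZVP//B3LYP-D3(BJ)/def2-SVP in the gas phase. Across the step we write down a reaction energy of -43.4 kcal/mol between the separate, relaxed molecules of the two sides, in electronic energy at ωB97X-D/def2-TZVP//B3LYP-D3(BJ)/def2-SVP in the gas phase. With B3LYP-D3(BJ)/def2-SVP as the reference, ωB97X-D/def2-TZVP//B3LYP-D3(BJ)/def2-SVP gives a barrier, counted from the separated molecules, that is 8.4 kcal/mol higher, in electronic energy in the gas phase.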